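Student: Which bonds have to be made and broken in `CC[N+:8](=[CH2:2])[O-:9].N#CC[N:6]=[CH2:3]>>CC[N:8]1[CH2:2][N:6](CC#N)[CH2:3][O:9]1`, and what does the barrier of this step tell me about a further step of its class?

Tutor: Two bonds form: C2-N6 and O9-C3. C2-N8 drops to a single bond, and N6-C3 drops to a single bond. The step drawn here, read from left to right, is a 1,3-dipolar cycloaddition of a nitrone to an imine. The nitrone stands on the left. Its methylene carbon C2 is doubly bonded to N8, which bears an ethyl group and a formal positive charge, and N8 also carries O9, which bears a formal negative charge. The imine stands on the right: its methylene carbon C3 is doubly bonded to N6, and N6 bears a cyanomethyl group. In the product a five-membered ring is new. N8 and O9 carry no formal charge there, N6 bears three single bonds, to C2, to C3 and to its cyanomethyl group, and C2 and C3 are methylene carbons of the ring. Measured from the separated molecules, the two barriers share one level, B3LYP-D3(BJ)/def2-SVP in the gas phase, which also gave geometries and harmonic frequencies; in this class two molecules meet at the saddle point. No vibration is ever at rest; what all of them keep at absolute zero is the zero-point energy, and its change enters the barrier. +1.9 kcal/mol: that is the correction of this step, whose barrier is 6.9 kcal/mol in electronic energy and 8.8 kcal/mol with zero-point energy. Four in five of 64 counted steps of the class show a correction from +1.6 kcal/mol to +2.2 kcal/mol, median +2.0 kcal/mol; this step's correction lies inside that range. With 2.0 kcal/mol added, the electronic barrier met the barrier with zero-point energy within 0.4 kcal/mol in at least four of five counted steps; the same serves for a further step of the class. The rule's answer for this step is 8.9 kcal/mol, the calculated barrier 8.8 kcal/mol; they part by 0.1 kcal/mol: inside the margin.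

How often such an estimate holds was counted on some computed cases of the class; for further cases it may hold less often.

This step's numbers are for its exo transition state.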